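`C/[C:7](C1CC1)=[S+:9]\[O-:4].FC(F)(F)[C:5]#[CH:6]>>C[C@@:7]1(C2CC2)[S:9][O:4][CH:6]=[C:5]1C(F)(F)F`

`C/[C:7](C1CC1)=[S+:9]\[O-:4].c1coc([C:5]#[CH:6])n1>>C[C@@:7]1(C2CC2)[S:9][O:4][CH:6]=[C:5]1c1ncco1`

The pair shown is made of two reactions of a single class: from left to right as drawn, a 1,3-dipolar cycloaddition of a sulfine (a thiocarbonyl oxide) to an alkyne each time.

The single change between the two structures lies on the alkyne: the group on C5 is a trifluoromethyl group in the trifluoromethyl member and an oxazol-2-yl group in the oxazol-2-yl member. On the left-hand side of each reaction stand two separate molecules: the alkyne, with a hydrogen on C6, and one and the same sulfine, whose C7 carries a methyl and a cyclopropyl group, with a formal positive charge on S9 and a formal negative charge on O4. On the right-hand side stands one molecule without formal charges, holding a ring of five atoms that runs C7, S9, O4, C6, C5. Two bonds are new in both reactions: C7-C5 forms and O4-C6 forms. C7-S9 drops to a single bond, and C5-C6, triple on the left-hand side, is double on the right-hand side. No bond breaks as drawn. The changed group is attached directly to C5, an atom whose bonds change: an alkyne carbon on the left-hand side, a ring carbon on the right-hand side. The oxazol-2-yl group is attached through its ring carbon between oxygen and nitrogen.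

Which member has the lower, that is the more negative, reaction energy is said only for differences above 1.0 kcal/mol; the reaction energies compared are electronic ones, for the gas phase; for both members the reaction energy is taken between the separate, relaxed molecules of the two sides, right-hand side less left-hand side; reactants and products keep the structures optimised at B3LYP-D3(BJ)/def2-SVP, at whichever level their energy is computed.

At B3LYP/def2-SVP the reaction energy of the trifluoromethyl member is -60.4 kcal/mol and that of the oxazol-2-yl member -58.2 kcal/mol, so that the trifluoromethyl member lies 2.2 kcal/mol lower.

Taken at B3LYP-D3(BJ)/def2-SVP, the reaction energy is -68.9 kcal/mol in the trifluoromethyl member's case and -67.5 kcal/mol in the oxazol-2-yl member's, so that the trifluoromethyl member lies 1.4 kcal/mol lower.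

The difference, the oxazol-2-yl member's reaction energy less the trifluoromethyl member's, is itself a reaction energy: that of a formal exchange, the oxazol-2-yl member's reaction run forwards and the trifluoromethyl member's run backwards.

The trifluoromethyl member's reaction energy shifts by -8.5 kcal/mol between B3LYP/def2-SVP and B3LYP-D3(BJ)/def2-SVP; the oxazol-2-yl member's shifts by -9.3 kcal/mol; the difference was +2.2 kcal/mol and becomes +1.4 kcal/mol: a change of 0.8 kcal/mol.

The count for this class covers 566 pairs built from 461 reactions: one reaction energy shifts by 8.4 kcal/mol and a pair's difference by 0.7 kcal/mol (median sizes); in eight pairs out of ten the difference changes by 1.3 kcal/mol at most; ranking is possible at B3LYP/def2-SVP for 429 pairs: at B3LYP-D3(BJ)/def2-SVP the ranking comes out the same in 390, opposite in 1, too close to call in 38; this pair is part of that count.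

For one more pair from the class, no correction is applied: the difference at B3LYP/def2-SVP is taken over at B3LYP-D3(BJ)/def2-SVP, and eight times out of ten that misses by 1.3 kcal/mol or less; in 390 of the 429 ranked pairs the lower member stays the same; single reaction energies are shifted at least twice as much, 8.4 kcal/mol against 0.7 kcal/mol in the median; agreement between the two settings is counted; the accuracy of either level is a separate matter.

The rule, applied to this pair, misses by 0.8 kcal/mol, within the 1.3 kcal/mol allowed; the trifluoromethyl member stays the lower member, at B3LYP/def2-SVP and at B3LYP-D3(BJ)/def2-SVP.

How often such an estimate holds was counted on some computed cases of the class; for further cases it may hold less often.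

Oxidised sulfur needs a larger basis than def2-SVP. B3LYP-D3(BJ)/def2-SVP puts the reaction energies too low: on the same geometries ωB97M-V/def2-TZVP gives -56.7 kcal/mol for the trifluoromethyl member and -55.7 kcal/mol for the oxazol-2-yl member.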